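Start with the groups, read straight off the drawing: `CC(C)(C)[C-:3]([CH:4]=[CH2:6])[N+:7]#[C:1]C>>CC(C)(C)[C:3]1=[CH:4][CH2:6][C:1](C)=[N:7]1`. In the reactant C3 carries a tert-butyl group and the formal negative charge. C3 also bears a vinyl group, with C4 as its inner carbon and C6 as its methylene end. The third neighbour of C3 is N7, which has the formal positive charge and a triple bond to C1. C1 bears a methyl group.

The step drawn here, read from left to right, is a 1,5-electrocyclisation of a C-vinyl nitrile ylide.

The open chain runs C6, C4, C3, N7, C1, five atoms in a row, and its two ends are the methylene carbon C6 and the methyl-bearing carbon C1. The one bond that forms is C1-C6, and it closes a five-membered ring. C3-C4 rises to a double bond and C4-C6 drops to a single bond. The triple bond from nitrogen to C1 is drawn as a double bond in the product, and both formal charges are gone. C6 is now a ring methylene bonded to C1, C1 has its double bond to N7, and C3 bears its tert-butyl group beside the new double bond to C4.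

In this class one molecule passes through the saddle point; level, geometries and harmonic frequencies: B3LYP-D3(BJ)/def2-SVP, gas phase; both barriers count from the reactant at its lowest located minimum. At absolute zero the vibrations still hold energy, the zero-point energy; its change up to the saddle point corrects the electronic barrier. A correction of -0.4 kcal/mol leads from this step's barrier of 12.1 kcal/mol in electronic energy to 11.7 kcal/mol with zero-point energy. 73 steps counted for the class: a median correction of -0.5 kcal/mol, four in five between -0.6 kcal/mol and -0.3 kcal/mol; this step's correction lies inside that range. With 0.5 kcal/mol taken off, the electronic barrier met the barrier with zero-point energy within 0.2 kcal/mol in at least four of five counted steps; the same serves for a further step of the class. Here: 12.1 kcal/mol less 0.5 kcal/mol leaves 11.6 kcal/mol, against 11.7 kcal/mol computed: 0.1 kcal/mol apart, inside the margin.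

How often such an estimate holds was counted on some computed cases of the class; for further cases it may hold less often.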